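Start with what sits on the reacting atoms. In `COC(=O)[C:2]#[N+:6][N-:8]C` the carbon C2 bears the methyl ester group, the middle nitrogen N6 is drawn with a positive charge, and the end nitrogen N8 is drawn with a negative charge and bears a methyl group. In `C[C:5]#[CH:7]` the carbon C5 bears a methyl group and C7 bears only a hydrogen. Two bonds form: C2-C5 forms and N8-C7 forms. The reacting atoms form a ring of five atoms at the transition state, and the product is `COC(=O)c1nn(C)cc1C`.

From the structures alone, the forecaster reasoned that this kind of charged three-atom partner should react readily. It thought that the ester group would steady the starting molecule and take some edge off its reactivity. The forecaster argued that joining C2 to the methyl-bearing C5 would be the less welcome pairing, so it expected some extra cost on the climb. For the overall energy, the forecaster reasoned that trading two sets of multiple bonds for two single bonds should release a great deal. It expected further release from the ring that results and from the cancelling of the drawn charges.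

Before any energy, the convention: barriers are counted from the separated molecules; unless something else is named they are given in electronic energy, in the gas phase, at ωB97M-V/def2-TZVP//B3LYP-D3(BJ)/def2-SVP. For this saddle point the calculation finds a barrier in electronic energy above the separated molecules at ωB97M-V/def2-TZVP//B3LYP-D3(BJ)/def2-SVP in the gas phase that comes to 9.7 kcal/mol. On the height of the climb, the blind forecast of 12.0 kcal/mol for the barrier in electronic energy above the separated molecules at ωB97M-V/def2-TZVP//B3LYP-D3(BJ)/def2-SVP in the gas phase lies 2.3 kcal/mol over the calculated value.

From starting materials to product the computed result is a reaction energy of -114.2 kcal/mol in electronic energy between the separate, relaxed molecules of the two sides at ωB97M-V/def2-TZVP//B3LYP-D3(BJ)/def2-SVP in the gas phase. The blind forecast of -78.0 kcal/mol for the reaction energy in electronic energy between the separate, relaxed molecules of the two sides at ωB97M-V/def2-TZVP//B3LYP-D3(BJ)/def2-SVP in the gas phase lies 36.2 kcal/mol over the calculated value.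

The same geometries can be re-evaluated with other methods, and then the barrier in electronic energy above the separated molecules in the gas phase, always with the saddle point and the minima on both sides as optimised at B3LYP-D3(BJ)/def2-SVP, comes to 5.6 kcal/mol at B3LYP-D3(BJ)/def2-SVP, 8.8 kcal/mol at ωB97X-D/def2-SVP, 11.7 kcal/mol at ωB97X-D/def2-TZVP and 9.7 kcal/mol at ωB97M-V/def2-TZVP. Taking the geometry's own method as the reference, set against B3LYP-D3(BJ)/def2-SVP, ωB97X-D/def2-SVP//B3LYP-D3(BJ)/def2-SVP raises the barrier, counted from the separated molecules, by 3.2 kcal/mol, both in electronic energy in the gas phase. With the other basis, set against B3LYP-D3(BJ)/def2-SVP, ωB97X-D/def2-TZVP//B3LYP-D3(BJ)/def2-SVP raises the barrier, counted from the separated molecules, by 6.0 kcal/mol, both in electronic energy in the gas phase.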